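`CS(=O)(=O)[N:5]=[N+:1]=[N-:6].COC(=O)C[C:9]#[CH:7]`

Let's begin with what we can read off the board. On the azide, N5 carries the methanesulfonyl group, N1 is the central nitrogen with the formal positive charge, and N6 is the terminal nitrogen with the formal negative charge. On the alkyne, C7 is the terminal carbon and bears a hydrogen, while C9 bears a methylene group, and that methylene carries the ester group. Here is the step as drawn: `CS(=O)(=O)[N:5]=[N+:1]=[N-:6].COC(=O)C[C:9]#[CH:7]>>COC(=O)C[c:9]1[n:6][n:1][n:5](S(C)(=O)=O)[cH:7]1`.

The step drawn here, read from left to right, is a 1,3-dipolar cycloaddition of an azide to an alkyne.

Reading the two sides against each other, N5-C7 forms and N6-C9 forms, so two new bonds join the two molecules. The product has a five-membered ring of three nitrogens and two carbons, with the sulfonyl group on one ring nitrogen and the ester side chain on a ring carbon.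

Now we come to the word on everybody's lips, the barrier. What do we mean by it? How high is the saddle point, and counted from where? How far does that number move from one level of theory to another? And where does the step end up?

We fix our convention now: energies are given in electronic energy at ωB97M-V/def2-TZVP//B3LYP-D3(BJ)/def2-SVP in the gas phase and a barrier is counted from the separated molecules, unless something else is named. For this step the calculation gives a barrier of 19.7 kcal/mol at ωB97M-V/def2-TZVP//B3LYP-D3(BJ)/def2-SVP in the gas phase, in electronic energy, above the separated molecules.

That is one number for one saddle point, so let's set the others beside it on the board. Keeping the structures of the saddle point and of the minima on both sides as B3LYP-D3(BJ)/def2-SVP gave them, the barrier in electronic energy above the separated molecules in the gas phase is 13.8 kcal/mol at B3LYP-D3(BJ)/def2-SVP, 18.3 kcal/mol at B3LYP/6-31G(d), 22.5 kcal/mol at M06-2X/def2-TZVP, 22.0 kcal/mol at ωB97X-D/def2-TZVP and 19.7 kcal/mol at ωB97M-V/def2-TZVP.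

Each entry can also be read as a shift away from the level that supplied the geometries, so we write those shifts in a column of their own. At the top of the column, going from B3LYP-D3(BJ)/def2-SVP to B3LYP/6-31G(d)//B3LYP-D3(BJ)/def2-SVP, in electronic energy in the gas phase, raises the barrier, counted from the separated molecules, by 4.5 kcal/mol. Below it, going from B3LYP-D3(BJ)/def2-SVP to M06-2X/def2-TZVP//B3LYP-D3(BJ)/def2-SVP, in electronic energy in the gas phase, raises the barrier, counted from the separated molecules, by 8.7 kcal/mol. At the foot of the column, going from B3LYP-D3(BJ)/def2-SVP to ωB97X-D/def2-TZVP//B3LYP-D3(BJ)/def2-SVP, in electronic energy in the gas phase, raises the barrier, counted from the separated molecules, by 8.2 kcal/mol.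

We turn now to the other end of the path. Where does the step lead?

The step has a reaction energy of -62.4 kcal/mol at B3LYP-D3(BJ)/def2-SVP in the gas phase, in electronic energy, between the minima at the two ends of the path.

It also has a reaction energy of -63.4 kcal/mol at ωB97M-V/def2-TZVP//B3LYP-D3(BJ)/def2-SVP in the gas phase, in electronic energy, between the minima at the two ends of the path.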